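`O=C(Nc1cc(F)c(F)c(F)c1)N1[CH2:3][c:9]2n(n[cH:2][c:6]2-[c:4]2[c:1]([F:5])cc(F)c[cH:10]2)C[C@@H]1C1CC1`

The part that moves is the bond C6-C4, and you asked what it takes for the two rings on that bond to swing past each other. C6 sits in a five-membered ring with two adjacent nitrogens. That ring is fused to a six-membered ring holding a further nitrogen, which carries a urea whose far end is a phenyl ring with three fluorines. A cyclopropyl group hangs from the six-membered ring, and C4 sits in a benzene ring with two fluorines. Here is the molecule, with its labels in place: `O=C(Nc1cc(F)c(F)c(F)c1)N1[CH2:3][c:9]2n(n[cH:2][c:6]2-[c:4]2[c:1]([F:5])cc(F)c[cH:10]2)C[C@@H]1C1CC1`

The step is the passage of two linked aromatic rings through a common plane. Around C6-C4, C1 bears a fluorine, C10 bears a hydrogen, C9 belongs to a fused ring and C2 bears a hydrogen. Going through the plane brings C9 past C10 and C2 past C1. The origin of the coordinates and energies is OrbMol v2, a neural network potential.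

A forecaster, given only the drawing and the motion, began by reasoning about the bond. The forecaster took the pull of the two rings toward flatness, through conjugation, to be opposed by neighbours on both sides of the bond. The flat form asked about seemed the better of the two flat arrangements, with the small H10 facing the methylene bearing H3 and with F5 facing H2, a contact the forecaster judged tolerable and even slightly attractive, since the pyrazole hydrogen is somewhat acidic. The five-membered ring splays its outer bonds wide, which the forecaster thought relieved crowding compared with a true biphenyl. The main cost at the flat point was placed on H10 pressing against the methylene hydrogens, with in-plane bending at C6 and recovered conjugation paying part of it back. From this the forecaster pictured a twisted minimum, like a phenyl ring beside one methyl on a five-membered ring, with the fluorine adding only slightly, and a modest barrier. The urea and cyclopropyl groups were remote, and the forecaster treated them as spectators.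

The potential stands in for ωB97M-V with def2-TZVPD. With that in hand, follow the path from its first point over its summit to its last. Numbers mean gas-phase electronic energy, measured from the first minimum. The calculation finds a 2.7 kcal/mol barrier. The path was followed from one initial conformer. Put the forecast beside that number. On the barrier the forecaster named 2.5 kcal/mol, which is 0.2 kcal/mol too low. End minus start is 0.8 kcal/mol, too little to call one the lower.

Now leave the energies and read the shape of the path. The angle between the two ring planes reads 7° at the transition state, against about 50° at the start and about 35° at the end. The guess of 40° for the twist at the start was about 10° too narrow. At the saddle point the torsion C9-C6-C4-C1 comes to 172°. Then come the contacts the forecast named. At the transition state, where C9 meets C10, H3···H10 is down to 1.96 Å. At the saddle point, where C2 meets C1, H2···F5 is down to 2.24 Å. The frame around them holds these values. The angle C2-C6-C4 passes from 129° through 128° in the transition state to 129°. C6-C4 keeps the value 1.47 Å from start to end. Mark the edge of this work before you quote it. The passage with C9 facing C1 was not computed.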